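`CC(C)O[CH2:9][C:2](=O)[CH:1]=[N+:7]=[N-:6]`

An isopropoxy group sits on the methylene carbon C9, and C9 is bonded to the carbonyl carbon C2. On the other side of C2 stands C1, which carries one hydrogen and the diazo group, with N7 attached to C1 and N6 at the end of that group. The reaction as drawn is `CC(C)O[CH2:9][C:2](=O)[CH:1]=[N+:7]=[N-:6]>>CC(C)O[CH2:9][CH:1]=[C:2]=O.[N:7]#[N:6]`. The step drawn here, read from left to right, is a Wolff rearrangement. The left side holds one molecule, a diazo ketone with a formal positive charge on N7 and a formal negative charge on N6. The right side holds two neutral molecules: a ketene and dinitrogen, the latter made up of N7 and N6. Two drawn bonds break and one forms. C1-N7 breaks, and the nitrogen pair leaves the carbon chain. C9-C2 breaks and C9-C1 forms: C9 passes from C2 to C1, and the isopropoxy group stays attached to C9. C2-C1, drawn single in the diazo ketone, is a double bond in the ketene, where C2 carries only C1 and its oxygen, doubly bonded to each. N7-N6, drawn double in the diazo ketone, is a triple bond in dinitrogen. The energies are electronic, in the gas phase; the geometries come from B3LYP-D3(BJ)/def2-SVP and stay the same at both levels; by reaction energy is meant the difference between the separate, relaxed molecules of the two sides. This step's reaction energy reads -25.3 kcal/mol at B3LYP/def2-SVP and -22.0 kcal/mol at B3LYP-D3(BJ)/def2-SVP; the shift is +3.3 kcal/mol. Within the class, over 110 counted steps, the shift has a median of +3.0 kcal/mol, eight of ten from +2.1 kcal/mol to +3.8 kcal/mol; this step, one of those counted, lies inside that span. On a further step of the class, add 3.0 kcal/mol to the value at B3LYP/def2-SVP, and the result estimates its reaction energy at B3LYP-D3(BJ)/def2-SVP, give or take 0.9 kcal/mol (how far the span above reaches from its median); the margin tells how well the one level can stand in for the other in this class, not how accurate either is. This step by the rule: -25.3 kcal/mol plus 3.0 kcal/mol comes to -22.3 kcal/mol; at B3LYP-D3(BJ)/def2-SVP the calculation gives -22.0 kcal/mol; 0.3 kcal/mol apart, inside the margin. This step's reaction energy is better taken from ωB97M-V/def2-TZVP, which on the same geometries gives -33.7 kcal/mol.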